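`C1COC([C:8](=[CH2:7])[CH2:4][O:5][C:6]#[N:2])O1`

The allylic carbon C4 carries the oxygen O5 of a cyanate group, whose carbon C6 is triply bonded to N2. C4 is also joined to C8, and C8 bears a dioxolane ring and a double bond to the methylene carbon C7. The step as drawn is `C1COC([C:8](=[CH2:7])[CH2:4][O:5][C:6]#[N:2])O1>>C1COC([C:8]([CH2:7][N:2]=[C:6]=[O:5])=[CH2:4])O1`.

As drawn, from left to right, this step is a [3,3]-sigmatropic rearrangement of an allylic cyanate or thiocyanate to an isocyanate or isothiocyanate.

Comparing the two sides, N2-C7 forms and O5-C4 breaks. C8-C7 drops to a single bond and C4-C8 rises to a double bond. C6-O5 rises to a double bond and N2-C6 drops to a double bond. The atoms C4, O5, C6, N2, C7 and C8 form the ring of six atoms at the transition state.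

From the structures one would expect a single cyclic shift of bonding around those atoms, with no charged or radical intermediate. The forecaster reasoned that the cyanate was a high-energy arrangement with a weak carbon-oxygen bond. It thought that the isocyanate would spread its electrons more comfortably over a cumulene. The product should therefore lie well below the reactant, and that conversion should set the size of the driving force. The forecaster pictured the small linear cyanate fragment slipping easily into the cyclic array. The forecaster argued that N2 would be a good nucleophilic end. The barrier should therefore be lower than that of a typical carbon-only six-membered shift. The forecaster judged that the dioxolane ring would change neither the barrier nor the driving force very much.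

How high is the barrier? For everything that comes next, energies are given in electronic energy at ωB97M-V/def2-TZVP//B3LYP-D3(BJ)/def2-SVP in the gas phase and a barrier is counted from the reactant at its lowest located minimum, unless something else is named. The calculation gives a 20.7 kcal/mol barrier at ωB97M-V/def2-TZVP//B3LYP-D3(BJ)/def2-SVP in the gas phase, in electronic energy, above the reactant at its lowest located minimum.

The blind forecast of 21.0 kcal/mol for the barrier in electronic energy above the reactant at its lowest located minimum at ωB97M-V/def2-TZVP//B3LYP-D3(BJ)/def2-SVP in the gas phase turned out 0.3 kcal/mol too high, which counts as a hit.

The same saddle point can be quoted in other kinds of energy. Zero-point energy enters with a 19.4 kcal/mol barrier at ωB97M-V/def2-TZVP//B3LYP-D3(BJ)/def2-SVP in the gas phase, in electronic energy with zero-point energy, above the reactant at its lowest located minimum. Enthalpy comes next, as a 19.1 kcal/mol barrier at ωB97M-V/def2-TZVP//B3LYP-D3(BJ)/def2-SVP in the gas phase, in enthalpy, above the reactant at its lowest located minimum. The harmonic treatment of free energy yields a 20.0 kcal/mol barrier at ωB97M-V/def2-TZVP//B3LYP-D3(BJ)/def2-SVP in the gas phase, in free energy (harmonic, 1 atm), above the reactant at its lowest located minimum. The treatment of low modes after Grimme yields a 19.8 kcal/mol barrier at ωB97M-V/def2-TZVP//B3LYP-D3(BJ)/def2-SVP in the gas phase, in free energy (low modes after Grimme, 1 atm), above the reactant at its lowest located minimum.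

The standard state of a free energy is the reference condition, a fixed pressure or a fixed concentration, at which each species is counted. The molar standard state gives a 20.0 kcal/mol barrier at ωB97M-V/def2-TZVP//B3LYP-D3(BJ)/def2-SVP in the gas phase, in free energy (harmonic, 1 M), above the reactant at its lowest located minimum. With low modes after Grimme, the calculation has a 19.8 kcal/mol barrier at ωB97M-V/def2-TZVP//B3LYP-D3(BJ)/def2-SVP in the gas phase, in free energy (low modes after Grimme, 1 M), above the reactant at its lowest located minimum.

From where is the count taken? A second starting point yields a 19.5 kcal/mol barrier at ωB97M-V/def2-TZVP//B3LYP-D3(BJ)/def2-SVP in the gas phase, in electronic energy, above the minimum at the reactant end of the path.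

Where does the step lead? The path ends with a -26.9 kcal/mol reaction energy at ωB97M-V/def2-TZVP//B3LYP-D3(BJ)/def2-SVP in the gas phase, in electronic energy, between the minima at the two ends of the path. The calculation adds a -26.6 kcal/mol reaction energy at ωB97M-V/def2-TZVP//B3LYP-D3(BJ)/def2-SVP in the gas phase, in electronic energy, between the reactant and the product, each at its lowest located minimum. It also holds a -30.7 kcal/mol reaction energy at B3LYP-D3(BJ)/def2-SVP in the gas phase, in electronic energy, between the minima at the two ends of the path.

The blind forecast of -24.0 kcal/mol for the reaction energy in electronic energy between the reactant and the product, each at its lowest located minimum at ωB97M-V/def2-TZVP//B3LYP-D3(BJ)/def2-SVP in the gas phase turned out 2.6 kcal/mol too high.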